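Question: for the step `O=C1CC[N+:2](=[CH2:1])[N-:9]1.Fc1ccc([C:4]#[CH:8])cc1>>O=C1CC[N:2]2[CH2:1][C:4](c3ccc(F)cc3)=[CH:8][N:9]12`, what does the transition state look like, how long are the two forming bonds there, and how high is the barrier?

The forecaster reasoned from the structures that the acyl group on N9 should pull electron density out of the anionic end of the dipole. As drawn, from left to right, this step is a 1,3-dipolar cycloaddition of an azomethine imine to an alkyne. Partner A is `[CH2:1]=[N+:2]1CCC(=O)[N-:9]1`, which bears C1, N2 and N9, and partner B is `[CH:8]#[C:4]c1ccc(F)cc1`, which bears C4 and C8.

Partner A is built on a five-membered ring that bears a carbonyl group. N2 carries the formal positive charge and a double bond to the methylene carbon C1. N9 carries the formal negative charge and is bonded to the carbonyl carbon. In partner B the para-fluorinated aryl ring stands on C4, and C8 is the terminal alkyne carbon. Two bonds form, C1-C4 and N9-C8, while C1-N2 drops to a single bond and C4-C8 drops from a triple to a double bond. In the product a new ring runs through N2, C1, C4, C8 and N9.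

The forecaster argued that the aryl ring on C4 could delocalise negative charge developing there. It reasoned that this should favour bond formation from N9 to C8, and it expected N9-C8 to be the more advanced bond. The forecaster expected C1-C4 to stay the longer of the two forming bonds because it joins two carbons and because the aryl group shields C4. The forecaster reasoned that a strongly exergonic step should have an early transition state with both forming bonds still long. The forecaster expected the loss of entropy on joining two molecules to add a free-energy penalty to the electronic barrier.

The optimised saddle point has a single imaginary frequency of 413i cm-1. The carbon-carbon contact comes first in this answer: the optimised structure has C1-C4 measuring 2.25 Å at the transition state; the forecast of 2.40 Å for C1-C4 came out 0.15 Å too long, which counts as a hit. For the new bond to nitrogen, the saddle point has N9-C8 measuring 2.13 Å. The forecast of 2.15 Å for N9-C8 came out 0.02 Å too long, which counts as a hit. The path then ends with C1-C4 measuring 1.53 Å at the product end of the path and N9-C8 measuring 1.38 Å.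

By bond order is meant the Wiberg bond order in the IAO basis, by charge the IAO charge, at B3LYP-D3(BJ)/def2-SVP. How far have the bonds come at the saddle point? The bond order of C1-C4 at the transition state, 0.30, and that of N9-C8, 0.33, are about the same. The multiple bonds of the two partners carry a C1-N2 bond order of 1.42 at the transition state and a C4-C8 bond order of 2.45. On average the two forming bonds stand at 30% of their change in bond order, with a synchronicity of 0.99 at the transition state. At the transition state, C1-C4 and N9-C8 are about equally far along. In the motion across the saddle point, C1-C4 makes up 65% of the stretching of the two forming bonds in the imaginary mode, and N9-C8 makes up 35% of the stretching of the two forming bonds in the imaginary mode. As to the position of the saddle point on the path, the blind forecast that the transition state would be early holds: this is an early transition state. Between the two molecules, partner A has given up 0.07 e of charge at the transition state, and partner B has taken up 0.07 e of charge at the transition state.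

What remains is the energy of the step. What follows is free energy (harmonic, 1 M) at PBE0-D3(BJ)/def2-TZVP on geometries from B3LYP-D3(BJ)/def2-SVP in the gas phase, with each barrier counted from the separated molecules, wherever nothing else is named. Over the whole step the calculation reaches a reaction energy of -47.3 kcal/mol between the separate, relaxed molecules of the two sides, in free energy (harmonic, 1 M) at PBE0-D3(BJ)/def2-TZVP//B3LYP-D3(BJ)/def2-SVP in the gas phase. For the climb to the saddle point, one set of structures, the saddle point and the minima on both sides as optimised at B3LYP-D3(BJ)/def2-SVP, gives a barrier in free energy (harmonic, 1 M) above the separated molecules in the gas phase of 17.6 kcal/mol at B3LYP-D3(BJ)/def2-SVP, 21.7 kcal/mol at B3LYP-D3(BJ)/def2-TZVP, 21.3 kcal/mol at ωB97M-V/def2-TZVP, 23.4 kcal/mol at ωB97X-D/def2-TZVP and 19.1 kcal/mol at PBE0-D3(BJ)/def2-TZVP. The blind forecast of 27.0 kcal/mol for the barrier in free energy (harmonic, 1 M) above the separated molecules at PBE0-D3(BJ)/def2-TZVP//B3LYP-D3(BJ)/def2-SVP in the gas phase came out 7.9 kcal/mol too high. For steps of this kind the more reliable ωB97M-V/def2-TZVP puts the reaction energy about 3 kcal/mol higher than PBE0-D3(BJ)/def2-TZVP does, which would make it about -44 kcal/mol in free energy for this step.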